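`c1ccc(O/[CH:6]=[CH:4]/[O:3][CH2:8][C:7]#[CH:2])cc1>>c1ccc(O[C@@H:6]([CH:2]=[C:7]=[CH2:8])[CH:4]=[O:3])cc1`

`F/[CH:6]=[CH:4]/[O:3][CH2:8][C:7]#[CH:2]>>F[C@@H:6]([CH:2]=[C:7]=[CH2:8])[CH:4]=[O:3]`

Taken from left to right as drawn, the one reaction is a propargyl Claisen-type [3,3]-sigmatropic rearrangement to an allene and so is the other.

Both the phenoxy member and the fluoro member start from the same six-atom chain on the left-hand side: C2 triply bonded to C7, C7 joined to the methylene carbon C8, C8 to the oxygen O3, O3 to C4, and C4 doubly bonded to C6. The right-hand side of each is an aldehyde with an allene on the neighbouring carbon: C4 is the carbonyl carbon, with O3 as its oxygen, and C6 links C4 to the allene C2, C7 and C8. Drawn side by side, the two ends differ at the same places in both reactions. C6-C2 forms and O3-C8 breaks. C4-O3 rises to a double bond and C6-C4 drops to a single bond. C8-C7 rises to a double bond and C7-C2 drops to a double bond. The one group that is changed stands on C6: a phenoxy group, bound through its own oxygen, in the phenoxy member, and a single fluorine atom in the fluoro member. On both sides of each reaction that group sits directly on C6, one of the atoms whose bonds change.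

A difference of 1.0 kcal/mol or less is too close to call; above that, the lower reaction energy is the more negative or less positive one; the same structures, those optimised at B3LYP-D3(BJ)/def2-SVP, are used at both levels; gas phase and electronic energy are common to the four reaction energies; right-hand side less left-hand side, taken between the reactant and the product, each at its lowest located minimum: that is either member's reaction energy.

At B3LYP-D3(BJ)/def2-SVP, -25.3 kcal/mol is computed as the reaction energy of the phenoxy member, -26.6 kcal/mol as that of the fluoro member; the difference comes to 1.3 kcal/mol, and the lower value belongs to the fluoro member.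

The reaction energies at B3LYP-D3(BJ)/def2-TZVP are -25.2 kcal/mol (the phenoxy member) and -26.7 kcal/mol (the fluoro member), so that the fluoro member lies 1.5 kcal/mol lower.

On paper, the fluoro member's reaction forwards and the phenoxy member's backwards add up to an exchange, whose energy is the fluoro member's reaction energy less the phenoxy member's.

The shifts from B3LYP-D3(BJ)/def2-SVP to B3LYP-D3(BJ)/def2-TZVP are +0.1 kcal/mol (the phenoxy member) and -0.1 kcal/mol (the fluoro member): the difference goes from -1.3 kcal/mol to -1.5 kcal/mol, a change of 0.2 kcal/mol.

In this class, where 79 pairs of 54 reactions are counted, signs aside, the median is 0.3 kcal/mol for a reaction energy's shift and 0.4 kcal/mol for a difference's change, and 0.9 kcal/mol bounds the change in eight pairs out of ten; of 69 pairs with a lower member at B3LYP-D3(BJ)/def2-SVP, that member is still the lower at B3LYP-D3(BJ)/def2-TZVP in 65, the other one in none, and the call is too close in 4; that count includes this pair.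

On a further pair from this class, the difference at B3LYP-D3(BJ)/def2-TZVP can be put equal to the one at B3LYP-D3(BJ)/def2-SVP, a rule that is off by 0.9 kcal/mol or less eight times out of ten; the ranking is kept in 65 of 69 ranked pairs; in this class one reaction energy alone shifts no more than a difference changes: 0.3 kcal/mol against 0.4 kcal/mol in the median; agreement between the two settings is counted; the accuracy of either level is a separate matter.

This pair: a change of 0.2 kcal/mol in the difference, within the 0.9 kcal/mol that covers eight pairs in ten; the ranking is the same both times: the fluoro member lies lower at B3LYP-D3(BJ)/def2-SVP and at B3LYP-D3(BJ)/def2-TZVP.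

How often such an estimate holds was counted on some computed cases of the class; for further cases it may hold less often.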